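At the reactant end of the path, before any bond has started to change, there are two partners: an azomethine ylide and cyclopropene. The reaction as drawn is `C/[N+:2]([CH2-:5])=[CH:3]\C#N.C1[CH:6]=[CH:9]1>>C[N:2]1[CH2:5][C@H:9]2C[C@H:6]2[C@H:3]1C#N`. The step drawn here, read from left to right, is a 1,3-dipolar cycloaddition of an azomethine ylide to an alkene.

The ylide is `C/[N+:2]([CH2-:5])=[CH:3]\C#N`. Its central atom, N2, carries the formal positive charge and has three carbon neighbours. One of them is a methyl group, which takes no part in the bond changes. The second is C5, a methylene end with two hydrogens and the formal negative charge. The third is C3, joined to N2 by the drawn double bond; C3 bears one hydrogen and a cyano group. The two ends of the dipole are thus unlike: C5 carries hydrogens alone, while C3 carries a hydrogen and the cyano group.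

The alkene is `C1[CH:6]=[CH:9]1`, a three-membered ring. Its double bond joins C6 and C9, each of which bears one hydrogen, and the third ring atom, a methylene carbon, is bonded to both. The alkene carries no substituent at C6 or C9 beyond that ring methylene.

The bond changes can be read from the labels. Two bonds form in the same step, C3-C6 and C5-C9. C3-C6 links the carbon bearing the cyano group to one alkene carbon, and C5-C9 links the methylene end to the other alkene carbon. C6-C9 drops to a single bond, and so does N2-C3. N2 ends as a neutral amine nitrogen, and the formal charges of the ylide are gone.

The product is `C[N:2]1[CH2:5][C@H:9]2C[C@H:6]2[C@H:3]1C#N`. N2, C3, C6, C9 and C5 make up a five-membered ring, and C6 and C9 are shared with the three-membered ring, so the skeleton is bicyclic. N2 keeps the methyl group, and C3 keeps the cyano group and its hydrogen. C5 is again a methylene carbon, now bonded to N2 and C9. C6 and C9 each hold one hydrogen and the ring methylene. Three atoms are drawn as stereocentres: C3, C6 and C9. The saddle point between the two ends of this path has the endo shape.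

A bond's progress is the share made of its change in Wiberg bond order from end to end of the path; the energies, electronic, in the gas phase, at B3LYP-D3(BJ)/def2-SVP, count from the complex of the two partners. The step has a barrier of 1.0 kcal/mol and a reaction energy of -76.6 kcal/mol. The saddle point in numbers: C3-C6 2.60 Å (bond order 0.16) and C5-C9 2.53 Å (bond order 0.19). At the saddle point the two forming bonds have come 14% of their way on the mean; its class, 258 steps computed alike, has a median of 27%, with eight of ten from 20% to 30%: this step lies under the lower end of that span. Of these steps the half with a reaction energy of -43.0 kcal/mol or under has its saddle points at a median of 26%, the other half at 27%: within a point of each other: in this class the two halves do not part; this step is of the more downhill half. Its class beside two others computed alike, in the order of their median reaction energies; each gives that median and the median of how far the bonds have come at the saddle points: this step's class, 258 steps: -43.0 kcal/mol, 27%; a hetero-Diels-Alder reaction of a heterodiene with an alkene, 165 steps: -29.0 kcal/mol, 35%; a 1,3-dipolar cycloaddition of nitrous oxide to an alkene, 71 steps: +0.9 kcal/mol, 42%. Within 7 points of the median of this step's class: there lie eight of ten or more of its steps, and so much a next step of the class has to allow for. With the geometries unchanged, a better level, ωB97M-V/def2-TZVP, gives this step a reaction energy of -85.2 kcal/mol. At ωB97M-V/def2-TZVP the median reaction energy for this step's class would be about -52 kcal/mol in place of -43.0 kcal/mol. At ωB97M-V/def2-TZVP the median reaction energy for the 1,3-dipolar cycloaddition of nitrous oxide to an alkene would be about -5 kcal/mol in place of +0.9 kcal/mol, so over half of the steps counted for it are downhill, not uphill.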